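Take the step as drawn, `[CH:6]#[N+:2][S-:4].C/[CH:8]=[N:7]/c1ccc(Cl)cc1>>C[C@H:8]1[CH:6]=[N:2][S:4][N:7]1c1ccc(Cl)cc1`, and look at what sits on the reacting atoms. C6 carries one hydrogen and no other group. C8 carries a hydrogen and a methyl group, and N7 carries a phenyl ring with chlorine para to the nitrogen. As drawn, from left to right, this step is a 1,3-dipolar cycloaddition of a nitrile sulfide to an imine. This way round is one of two ways in which these two partners could add; calculation alone does not settle which way such partners take in an experiment. What, then, do you have on the left? One partner is the parent nitrile sulfide, a chain of three heavy atoms: C6 is triple-bonded to N2, and N2 is bound to S4, with the formal plus charge on N2 and the formal minus charge on S4. The other partner is the imine, with C8 double-bonded to N7. And on the right? You have one uncharged molecule, built on a five-membered ring of one sulfur, two nitrogens and two carbons. Which bonds are new? There are two: C6-C8 forms and S4-N7 forms. Which are gone? No bond breaks as drawn: C6-N2 drops to a double bond, and C8-N7 drops to a single bond. C8 is a stereocentre on the right, drawn as one enantiomer, with its hydrogen, its methyl group, C6 and N7 around it. The energies are electronic, in the gas phase; one set of geometries, optimised at B3LYP-D3(BJ)/def2-SVP, serves both levels; reaction energies are differences between the separate, relaxed molecules of the two sides. From B3LYP-D3(BJ)/def2-SVP to B3LYP-D3(BJ)/def2-TZVP this step's reaction energy goes from -28.1 kcal/mol to -26.2 kcal/mol, a shift of +1.9 kcal/mol. Among the 69 steps counted for this class, the same change of level shifts the reaction energy by +5.1 kcal/mol in the median, by +3.6 kcal/mol to +6.6 kcal/mol in eight of ten; this step, not one of those counted, lies under that span. Given a further step of the class, add 5.1 kcal/mol to the value at B3LYP-D3(BJ)/def2-SVP, and the result estimates its reaction energy at B3LYP-D3(BJ)/def2-TZVP, usually to within 1.5 kcal/mol, that span's farthest reach from its median; it is the shift's spread that the margin measures: how near either level comes to the true value is another matter. For this step the rule yields -28.1 kcal/mol plus 5.1 kcal/mol, that is -23.0 kcal/mol; the calculation at B3LYP-D3(BJ)/def2-TZVP has -26.2 kcal/mol; 3.2 kcal/mol apart, outside the margin.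

How often such an estimate holds was counted on some computed cases of the class; for further cases it may hold less often.

With the geometries unchanged, a better level, ωB97M-V/def2-TZVP, gives this step a reaction energy of -35.1 kcal/mol.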